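I start with what is drawn. `Br[c:7]1o[cH:8][cH:1][cH:3]1` is a five-membered ring with one oxygen. C7 stands next to that oxygen and carries a bromine. C8 stands on the other side of the oxygen and carries a hydrogen. C3 is bonded to C7, C1 is bonded to C8, and C1 and C3 are bonded to each other. The partner is `COC(=O)[C:6](Br)=[CH2:4]`. C6 carries a bromine and the ester group. C4 is the bare methylene end of the double bond.

The reacting ends can pair in two ways. In the meta paths C7-C4 and C8-C6 form. In the ortho paths C7-C6 and C8-C4 form. Either way two bonds form. C3-C1 rises to a double bond. C7-C3, C1-C8 and C4-C6 each drop to a single bond. With labels, the meta connection is `Br[c:7]1o[cH:8][cH:1][cH:3]1.COC(=O)[C:6](Br)=[CH2:4]>>COC(=O)[C@:6]1(Br)[C@H:8]2O[C@:7](Br)([CH:3]=[CH:1]2)[CH2:4]1` and the ortho connection is `Br[c:7]1o[cH:8][cH:1][cH:3]1.COC(=O)[C:6](Br)=[CH2:4]>>COC(=O)[C@@:6]1(Br)[C@:7]2(Br)O[C@@H:8]([CH:1]=[CH:3]2)[CH2:4]1`. Each connection comes in an endo and an exo form. That makes four paths, all with the ester carbonyl group s-cis to the C4-C6 double bond, and at each transition state the reacting atoms form a ring of six atoms.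

What order should the barriers take, from the structures alone? The forecaster reasoned that the bromine on C7 would enlarge the orbital coefficient on the remote carbon C8. It reasoned that the coefficient on the other partner would be largest at C4. The forecaster expected that matching these large ends would bond C8 to C4 early. The forecaster argued that a late C7-C6 bond would ease the joining of two bromine-bearing carbons. The forecaster judged that the ortho paths would lie below the meta paths. The forecaster thought that the endo ester group would gain overlap with the diene. The forecaster expected that the exo form would bring more repulsion from the oxygen lone pairs. The forecaster judged that endo would lie below exo within each pair.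

Now the four barriers. Barriers are counted from the separated molecules; unless something else is named they are given in electronic energy, in the gas phase, at ωB97M-V/def2-TZVP//B3LYP-D3(BJ)/def2-SVP. The blind forecast that the barriers would rise in the order the endo ortho path, the exo ortho path, the endo meta path and the exo meta path stays open: the calculation does not settle it: in rising order of the barrier in electronic energy above the separated molecules at ωB97M-V/def2-TZVP//B3LYP-D3(BJ)/def2-SVP in the gas phase: the endo meta path, 17.6 kcal/mol, and the endo ortho path, 17.9 kcal/mol, and the exo ortho path, 17.9 kcal/mol, and the exo meta path, 18.4 kcal/mol, about the same. I note a range of 0.8 kcal/mol between the lowest and the highest value of the barrier in electronic energy above the separated molecules at ωB97M-V/def2-TZVP//B3LYP-D3(BJ)/def2-SVP in the gas phase in the series.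

I set the two endo paths side by side. The barrier in electronic energy above the separated molecules at ωB97M-V/def2-TZVP//B3LYP-D3(BJ)/def2-SVP in the gas phase of the endo ortho path and that of the endo meta path lie 0.3 kcal/mol apart, which counts as about the same. The endo meta path and the endo ortho path lie too close to name a winner.

Next I go to the saddle points. By bond order is meant the Wiberg bond order in the IAO basis, by charge the IAO charge, at B3LYP-D3(BJ)/def2-SVP. The transition state is central in all four paths.

I take the endo meta path. Its saddle point shows lengths of 1.93 Å for C7-C4 and 2.42 Å for C8-C6 at the transition state of the endo meta path. At the transition state of the endo meta path, C8-C6 is less advanced than C7-C4. The exo meta path makes the same two bonds. C7-C4 at the transition state of the exo meta path, 1.92 Å, is shorter than C8-C6, 2.46 Å.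

Now the ortho pair, with C8-C4 and C7-C6 as the new bonds. C8-C4 at the transition state of the endo ortho path, 1.85 Å, is shorter than C7-C6, 2.63 Å. At the transition state of the endo ortho path, C7-C6 is less advanced than C8-C4. The exo ortho path shows lengths of 2.58 Å for C7-C6 and 1.86 Å for C8-C4 at the transition state of the exo ortho path. At the transition state of the exo ortho path, C8-C4 is further along than C7-C6.

I go back to the endo meta path for the charges on the two carbons of the double bond. It has C4 with a charge of -0.25 e at the transition state of the endo meta path and C6 with a charge of -0.16 e. The endo ortho path has C4 with a charge of -0.25 e at the transition state of the endo ortho path and C6 with a charge of -0.18 e.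

One question remains, the energy of the products. In rising order of the reaction energy in electronic energy between the separate, relaxed molecules of the two sides at ωB97M-V/def2-TZVP//B3LYP-D3(BJ)/def2-SVP in the gas phase: the endo meta path, -18.5 kcal/mol, and the exo meta path, -18.4 kcal/mol, about the same; the endo ortho path, -15.7 kcal/mol; the exo ortho path, -14.6 kcal/mol.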